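`CC(C)[C:9]1=[CH:5][C:3](=O)[C@@H:8]1[Si](C)(C)C`

Which bonds have to be made and broken between C3, C5, C8 and C9? Take the step as drawn, with its labels: `CC(C)[C:9]1=[CH:5][C:3](=O)[C@@H:8]1[Si](C)(C)C>>CC(C)/[C:9]([CH:5]=[C:3]=O)=[CH:8]\[Si](C)(C)C`. The step drawn here, read from left to right, is an electrocyclic ring opening of a cyclobutenone to a vinylketene.

Now go through it with me, starting on the left. You have a four-membered ring whose members, in order, are C3, C5, C9 and C8. C3 is the carbonyl carbon, C5 and C9 share the ring's double bond, and C8 closes the ring by its single bond to C3. On the right, that ring is gone. What do you have instead? An open chain: C8 is double-bonded to C9, C9 is single-bonded to C5, C5 is double-bonded to C3, and C3 is double-bonded to its oxygen, which gives the ketene end.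

So what happens to each bond? C3-C8 breaks. Is a bond formed between atoms that were apart? No: the other three bonds on our list join atoms that are already neighbours on the left. C3-C5 rises to a double bond. C9-C8 rises to a double bond. C5-C9 drops to a single bond. The carbonyl oxygen stays on C3 throughout. Nothing enters and nothing leaves, so the two molecules are isomers, and neither carries a formal charge.

What sits on these four atoms? Take C8, one end of the breaking bond. It bears the trimethylsilyl group and one hydrogen, and on the left it is a stereocentre. On the right, C8 is an alkene carbon that still bears the same group and the same hydrogen, and the stereocentre is gone. Next to C8 stands C9, which bears the isopropyl group on both sides of the arrow. C5 bears one hydrogen on both sides. And C3, the other end of the breaking bond, bears only its oxygen. You therefore have silicon directly on one end of the breaking bond, and a branched alkyl group on the ring atom beside it.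

At B3LYP-D3(BJ)/def2-SVP in the gas phase: electronic energies, counted from the minimum at the reactant end of the path; a bond's progress is the share made of its change in Wiberg bond order between the path's two ends. The barrier comes to 25.9 kcal/mol, the reaction energy to +1.8 kcal/mol. At the saddle point C3-C8 measures 2.14 Å (bond order 0.41). The 632 steps of its class, computed alike, have a median of 59% for how far the breaking bond has come at the saddle point, and eight of ten lie between 56% and 63%; here it is 58%: this step lies inside that span. Cut in two at their median reaction energy, -1.5 kcal/mol, these steps part so: the half with the lower reaction energies has its saddle points at a median of 58%, the other half at 60%: in this class the bonds have come less far at the saddle points of the steps with the lower reaction energies; this step is of the half with the higher reaction energies. Beside two other classes computed alike, from the most downhill on, each with its median reaction energy and the median of how far the bonds have come at its saddle points: 57 steps of the kind a 1,3-dipolar cycloaddition of an azomethine imine to an alkyne: -58.7 kcal/mol, 24%; 90 steps of the kind a Wolff rearrangement: -23.2 kcal/mol, 40%; this step's own class, 632 steps: -1.5 kcal/mol, 59%. On a next step of this step's class allow for 4 points to either side of the class's median: eight of ten or more of its steps lie within that; less far the lower that next step's reaction energy. At the more reliable ωB97M-V/def2-TZVP the median reaction energy for the Wolff rearrangement would be about -33 kcal/mol in place of -23.2 kcal/mol.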